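Where along its path does the saddle point of the step `C[N-:5][N+:8]#[C:2]C(F)(F)F.COC(=O)[C:1]#[N:6]>>COC(=O)[c:1]1[n:5](C)[n:8][c:2](C(F)(F)F)[n:6]1` lie, and how does that place stand among the steps of its class and beside other classes?

Two bonds have to be made: C2-N6 joins a carbon of the one reactant to the nitrogen of the other, and N5-C1 joins a nitrogen of the one reactant to the carbon of the other. The drawing marks no bond as broken outright. The two triple bonds of the reactants, C2-N8 and N6-C1, stand as ring bonds in the product. The step drawn here, read from left to right, is a 1,3-dipolar cycloaddition of a nitrile imine to a nitrile.

The nitrile imine is `C[N-:5][N+:8]#[C:2]C(F)(F)F`. Its reacting chain runs C2, N8, N5: C2 is joined to N8 by a triple bond, N8 carries the formal positive charge, and N5, joined to N8 by a single bond, carries the formal negative charge. The two ends of this chain are the atoms that take up the new bonds. On C2 sits a trifluoromethyl group, the sole substituent there. On N5 sits a methyl group, likewise the sole substituent there. N8 bears no group.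

The nitrile is `COC(=O)[C:1]#[N:6]`, a methyl ester whose carbonyl carbon carries the cyano group directly. Its reacting atoms are the two of the cyano group: C1, joined to N6 by a triple bond, and N6, the terminal nitrogen, which bears no group. C1 has the ester group next to it, with the carbonyl carbon bonded straight to C1 and the methoxy oxygen bonded to that carbonyl carbon.

Read along the ring of the product `COC(=O)[c:1]1[n:6][c:2](C(F)(F)F)[n:8][n:5]1C`, the atoms run C1, N5, N8, C2, N6 and back to C1. C2-N6 closes one side and N5-C1 the other. The groups stay where they were: the ester group on C1, the methyl group on N5, the trifluoromethyl group on C2, while N6 and N8 stay bare ring nitrogens. N5 and C1 are neighbours in the product, and the methyl group and the ester group stand on adjacent ring atoms. The formal charges of N5 and N8 are gone from the drawn product. At the saddle point the reacting atoms form a ring of five atoms: C1, N5, N8, C2 and N6.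

At B3LYP-D3(BJ)/def2-SVP in the gas phase: electronic energies, counted from the complex of the two partners; a bond's progress is the share made of its change in Wiberg bond order between the path's two ends. 8.5 kcal/mol is the barrier, -88.1 kcal/mol the reaction energy. The saddle point has C2-N6 at 2.08 Å (bond order 0.29) and N5-C1 at 2.35 Å (bond order 0.17). The 63 steps of its class, computed alike, have a median of 17% for how far the two forming bonds have come at the saddle point, and eight of ten lie between 16% and 18%; here it is 17% on the mean: this step lies at that median. Of these steps the half with a reaction energy of -79.2 kcal/mol or under has its saddle points at a median of 17%, the other half at 17%: within a point of each other: in this class the two halves do not part; this step is of the more downhill half. Three classes computed alike, in the order of their median reaction energies, each with that median and with the median of how far the bonds have come at its saddle points: this step's own class, 63 steps: -79.2 kcal/mol, 17%; 407 steps of the kind a 1,3-dipolar cycloaddition of a nitrone to an alkene: -20.2 kcal/mol, 39%; 218 steps of the kind a [1,5]-sigmatropic shift of a silyl group around a cyclopentadiene ring: +1.8 kcal/mol, 51%. In this step's class the bonds have come within one point of the class's median in eight of ten or more of the steps: so much to allow for on a next step of the class.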